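I start with what is drawn. One partner is `CC(=O)[C:4]#[N+:6][N-:5]C`. Its reacting atoms run in a chain: C4, then N6, then N5. C4 carries an acetyl group. N6 bears the formal positive charge. N5 bears the formal negative charge and a methyl group. The other partner is `N#C[C:7]#[CH:9]`. It is an alkyne. C7 carries a cyano group. C9 carries only a hydrogen.

Now the product, `CC(=O)[c:4]1[n:6][n:5](C)[c:7](C#N)[cH:9]1`. It is a ring of five atoms as drawn, with two nitrogens side by side. I trace the ring: C4, N6, N5, C7, C9, and back to C4. The acetyl group is still on C4, the methyl group still on N5, the cyano group still on C7. So the cyano-bearing carbon ends up next to the methylated nitrogen, and the carbon with the hydrogen ends up next to the acetyl-bearing carbon.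

I list the bonds. C4-C9 forms. N5-C7 forms. Those are the two new bonds. The C4-N6 and C7-C9 triple bonds drawn in the two partners are gone in the product. At the transition state the reacting atoms form a ring of five atoms.

My questions are these. Where on the path does the transition state lie? How long are the two new bonds there? How high is the barrier? Do the two new bonds change together or one after the other? Where does the energy stand once the ring is closed?

I need two conventions before any value. On bonding, by bond order is meant the Wiberg bond order in the IAO basis. On energies, what follows is electronic energy at B3LYP-D3(BJ)/def2-SVP in the gas phase wherever nothing else is named, with each barrier counted from the complex of the two partners.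

I walk in from the reactant end and ask where the saddle point is. The transition state lies at 14% of the stretch of the path in which the bonds change. There I look at the two gaps across which the partners meet, one at the acetyl-bearing carbon, one at the methylated nitrogen. 14% into the stretch of the path in which the bonds change, the electronic energy at B3LYP-D3(BJ)/def2-SVP in the gas phase stands at 6.9 kcal/mol above the complex of the two partners; C4-C9 is 2.25 Å long (bond order 0.22), N5-C7 is 2.63 Å long (0.10).

Now the height. The calculation gives a 6.9 kcal/mol barrier in electronic energy above the complex of the two partners at B3LYP-D3(BJ)/def2-SVP in the gas phase. On the same geometry, a second treatment of the energy yields an 8.8 kcal/mol barrier in electronic energy above the complex of the two partners at ωB97M-V/def2-TZVP//B3LYP-D3(BJ)/def2-SVP in the gas phase.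

Next I go to the product end of the path. What I look at is the same pair of contacts, now as ring bonds, and the energy once both are closed. 100% into the stretch of the path in which the bonds change, the electronic energy at B3LYP-D3(BJ)/def2-SVP in the gas phase stands at 90.4 kcal/mol below the complex of the two partners; C4-C9 is 1.43 Å long (bond order 1.28), N5-C7 is 1.49 Å long (1.11).

One question is left, the sequence of the two new bonds. I follow each bond over the whole stretch and ask where each one reaches the middle of its own change. The computed path says that C4-C9 is half changed at 36% of the stretch of the path in which the bonds change, and that N5-C7 is half changed at 65% of that stretch. As for the sequence, along the path N5-C7 lags behind C4-C9.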